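Notes to self on this rearrangement. Start with what sits where in `CC(=O)/[CH:6]=[CH:7]/[CH2:5][O:9][C:1](N(C)C)=[CH2:8]>>CC(=O)[C@H:6]([CH2:8][C:1](N(C)C)=[O:9])[CH:7]=[CH2:5]`. C1 carries the dimethylamino group and O9, and a double bond joins it to C8, a terminal methylene. O9 is also bonded to C5, a methylene, and C5 is bonded to C7. C7 and C6 share the second carbon-carbon double bond, drawn trans, and C6 carries the acetyl group. Read along the backbone and there are six atoms in an open chain: C8, C1, O9, C5, C7, C6. Each end of that chain is an alkene carbon with an open path to the other end, and O9-C5 is the middle bond.

Now the product side. Nothing enters or leaves, and the product is an isomer of the reactant. The two ends of the chain are joined: C8-C6 forms. The chain is cut at its middle: O9-C5 breaks. Counting the bonds at each atom settles the remaining changes. O9 now stands on C1 alone, as the oxygen of the dimethylamide group, and that group hangs through the methylene C8 from C6. C7 and C5 make up a vinyl group on C6. C6 holds a hydrogen, the acetyl group, C7 and C8, four different groups, and it is a stereocentre in the product as drawn. The ketone carbonyl of the acetyl group is drawn unchanged on both sides of the arrow.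

In the calculation the reacting atoms at the saddle point form a ring of six atoms, a chair, with the acetyl carbonyl s-trans to the reacting C7-C6 double bond. How high is this saddle point?

Each number in a solvent rests on single points at the gas-phase geometries, in electronic energy at B3LYP-D3(BJ)/def2-SVP, and is set against the gas phase; the barrier is counted from the minimum at the reactant end of the path; up to 0.5 kcal/mol counts as about the same. For this step the calculation finds a barrier of 17.8 kcal/mol in the gas phase. In acetonitrile the conductor-like model raises the barrier by 0.1 kcal/mol and SMD raises it by 0.7 kcal/mol: the first counts as about the same as in the gas phase. C6 carries the acetyl group on both sides of the arrow. In toluene the conductor-like model raises the barrier by 0.1 kcal/mol and SMD raises it by 0.4 kcal/mol: both count as about the same as in the gas phase. The nitrogen stays on C1 on both sides of the arrow. In the conductor-like model the barrier comes out about the same in acetonitrile and in toluene: 0.0 kcal/mol apart. The charges are IAO charges. The labelled atoms are C1, C5, C6, C7, C8 and O9 of the drawn reaction, and at them C8-C6 forms, O9-C5 breaks, C1-O9 rises to a double bond, C5-C7 rises to a double bond, C8-C1 drops to a single bond and C7-C6 drops to a single bond. The labelled atoms bear 0.15 e more charge, whatever its sign, at the transition state than at the reactant end of the path. Take 100 steps computed alike whose labelled atoms bear over 0.10 e more charge, signs aside, at the transition state: acetonitrile in the conductor-like model lowers the barrier in 64 of them, leaves it about the same in 20 and raises it in 16; this step is among the 20 with about the same barrier; in SMD acetonitrile raises this step's barrier.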